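Bonds to track in `C[C:9]([CH:7]=[CH2:5])=[CH2:3].c1cc(C[CH:1]=[O:4])ccn1>>C[C:9]1=[CH:7][CH2:5][C@@H:1](Cc2ccncc2)[O:4][CH2:3]1`: C5-C1 and C3-O4 are the two that form. C1-O4 drops to a single bond, C5-C7 drops to a single bond, C9-C3 drops to a single bond, and C7-C9 rises to a double bond.

As drawn, from left to right, this step is a hetero-Diels-Alder reaction of a diene with a heterodienophile.

Reading the product: the new ring runs C1, O4, C3, C9, C7, C5 and back to C1, six atoms, with the methyl group on C9 and the methylene carrying the pyridine ring on C1. The aldehyde carbon C1 ends up bonded to C5, and the aldehyde oxygen O4 ends up bonded to C3. The saddle point is exo, its reacting atoms forming a ring of six. How high is that saddle point? Counted from where? Does the number stay put when the method or the medium changes?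

One convention before any energy: unless something else is named, barriers are counted from the separated molecules and given in electronic energy, in the gas phase, at ωB97M-V/def2-TZVP//B3LYP-D3(BJ)/def2-SVP. How high, then? The saddle point comes with a barrier that comes to 25.8 kcal/mol in electronic energy above the separated molecules at ωB97M-V/def2-TZVP//B3LYP-D3(BJ)/def2-SVP in the gas phase.

Now the starting point. The two partners also form a complex, the minimum at the reactant end of the path, and that minimum is a zero of its own. Counted from there, the same saddle point has a barrier that comes to 28.9 kcal/mol in electronic energy above the complex of the two partners at ωB97M-V/def2-TZVP//B3LYP-D3(BJ)/def2-SVP in the gas phase. How far apart do the two zeros lie on the energies of the geometry's own method? Counted from the complex of the two partners the barrier in electronic energy at B3LYP-D3(BJ)/def2-SVP in the gas phase is 5.0 kcal/mol higher than counted from the separated molecules. The depth of the complex is no sharp number here: in a double-zeta basis close partners borrow each other's basis functions, and that lowers both the complex and the transition state by a few kcal/mol against the separated molecules.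

Next, the method. Hold the structures fixed and change only the electronic treatment: what happens to the saddle point? Keeping the structures of the saddle point and of the minima on both sides as B3LYP-D3(BJ)/def2-SVP gave them, the barrier in electronic energy above the separated molecules in the gas phase is 19.3 kcal/mol at B3LYP-D3(BJ)/def2-SVP, 21.8 kcal/mol at M06-2X/6-31G(d), 26.6 kcal/mol at ωB97X-D/def2-TZVP and 25.8 kcal/mol at ωB97M-V/def2-TZVP. Spelled out as a shift, going from B3LYP-D3(BJ)/def2-SVP to M06-2X/6-31G(d)//B3LYP-D3(BJ)/def2-SVP, in electronic energy in the gas phase, raises the barrier, counted from the separated molecules, by 2.5 kcal/mol. In the same way, going from B3LYP-D3(BJ)/def2-SVP to ωB97X-D/def2-TZVP//B3LYP-D3(BJ)/def2-SVP, in electronic energy in the gas phase, raises the barrier, counted from the separated molecules, by 7.3 kcal/mol.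

Last comes the medium, with four continuum treatments to go through. For the first solvent, at B3LYP-D3(BJ)/def2-SVP, in electronic energy, a conductor-like polarizable continuum model of acetonitrile in place of the gas phase raises the barrier, counted from the separated molecules, by 2.7 kcal/mol, and at B3LYP-D3(BJ)/def2-SVP, in electronic energy, the SMD (solvation model based on density) continuum model of acetonitrile in place of the gas phase raises the barrier, counted from the separated molecules, by 2.6 kcal/mol. For the second solvent, at B3LYP-D3(BJ)/def2-SVP, in electronic energy, a conductor-like polarizable continuum model of toluene in place of the gas phase raises the barrier, counted from the separated molecules, by 1.5 kcal/mol, and at B3LYP-D3(BJ)/def2-SVP, in electronic energy, the SMD (solvation model based on density) continuum model of toluene in place of the gas phase raises the barrier, counted from the separated molecules, by 1.3 kcal/mol.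

Where does the step lead? The path has a reaction energy of -26.4 kcal/mol in electronic energy between the minima at the two ends of the path at ωB97M-V/def2-TZVP//B3LYP-D3(BJ)/def2-SVP in the gas phase. It also has a reaction energy of -24.6 kcal/mol in electronic energy between the minima at the two ends of the path at B3LYP-D3(BJ)/def2-SVP in the gas phase.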